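Question: for the step `[CH2:1]=[S+:5][O-:3].N#C[C:7]#[C:2]C#N>>N#C[C:7]1=[C:2](C#N)[O:3][S:5][CH2:1]1`, which bonds change, where on the path does the transition state lie, and how high is the barrier?

Answer: two bonds have to be made, C1-C7 and O3-C2. C1-C7 joins the methylene carbon of `[CH2:1]=[S+:5][O-:3]` to one carbon of the triple bond in `N#C[C:7]#[C:2]C#N`, and O3-C2 joins the oxygen of that same molecule to the other carbon of the triple bond. No atom leaves either partner. What gives way is multiple-bond character: C1-S5 drops to a single bond, and C7-C2 drops from a triple to a double bond.

The molecule `[CH2:1]=[S+:5][O-:3]` has C1 doubly bonded to S5 and S5 singly bonded to O3, with a formal positive charge on S5 and a formal negative charge on O3. In `N#C[C:7]#[C:2]C#N`, C7 and C2 share the triple bond, and each bears a cyano group. S5 keeps both of its neighbours, C1 and O3, and the formal charges on S5 and O3 are gone in the product. The product `N#C[C:7]1=[C:2](C#N)[O:3][S:5][CH2:1]1` has a ring of five atoms, in the sequence C1, S5, O3, C2, C7, with C7-C2 as the ring's double bond.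

As drawn, from left to right, this step is a 1,3-dipolar cycloaddition of a sulfine (a thiocarbonyl oxide) to an alkyne.

By bond order is meant the Wiberg bond order in the IAO basis, by charge the IAO charge. What follows is electronic energy at B3LYP-D3(BJ)/def2-SVP in the gas phase wherever nothing else is named, with each barrier counted from the complex of the two partners.

What are the distances C1-C7 and O3-C2 near the start of the stretch in which the bonds change? In the calculation, 4% into the stretch of the path in which the bonds change, the electronic energy at B3LYP-D3(BJ)/def2-SVP in the gas phase stands at 7.8 kcal/mol above the complex of the two partners; C1-C7 is 2.71 Å long (bond order 0.06), O3-C2 is 2.42 Å long (0.08).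

Where does the transition state lie? The transition state comes at 39% of the stretch of the path in which the bonds change. Judged by how far the bond changes have come, the transition state is early.

How high is the barrier? The climb comes out as a 16.2 kcal/mol barrier in electronic energy above the complex of the two partners at B3LYP-D3(BJ)/def2-SVP in the gas phase. The same saddle point carries a 22.6 kcal/mol barrier in electronic energy above the complex of the two partners at ωB97M-V/def2-TZVP//B3LYP-D3(BJ)/def2-SVP in the gas phase. Along the path the bonds change in one stage.

Beyond the transition state, how long are C1-C7 and O3-C2? Along the computed path, 73% into the stretch of the path in which the bonds change, the electronic energy at B3LYP-D3(BJ)/def2-SVP in the gas phase stands at 7.6 kcal/mol below the complex of the two partners; C1-C7 is 1.80 Å long (bond order 0.82), O3-C2 is 1.74 Å long (0.77). The point at 73% of that stretch is not the path's end: its energy stands 48.1 kcal/mol above the minimum at the product end of the path. The calculation gives a reaction energy in electronic energy between the minima at the two ends of the path at B3LYP-D3(BJ)/def2-SVP in the gas phase that comes to -55.7 kcal/mol. A basis as small as def2-SVP describes oxidised sulfur poorly. With the geometries unchanged, a better level, ωB97M-V/def2-TZVP, gives this step a reaction energy of -50.0 kcal/mol.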